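`Cl[C:6]1=[CH:8]CC[CH:5]=[CH:9]1.COC(=O)[CH:7]=[CH2:3]`

Two new single bonds have to be made, C8-C7 and C5-C3, each joining one end of the diene unit of `Cl[C:6]1=[CH:8]CC[CH:5]=[CH:9]1` to one carbon of the alkene in `COC(=O)[CH:7]=[CH2:3]`. In the drawn structures C8-C6 drops to a single bond, C9-C5 drops to a single bond, and C7-C3 drops to a single bond, while C6-C9 rises to a double bond. The chlorine stands on C6, next to the terminus C8, and the ester group stands on C7. The diene unit C8, C6, C9, C5 lies inside a six-membered ring and is held s-cis. The product `COC(=O)[C@@H]1C[C@H]2C=C(Cl)[C@@H]1CC2` is a bicycle that keeps the chlorine on the remaining double bond. At the saddle point the reacting atoms form a ring of six atoms, and the approach located is the exo one. The saddle point and the minima on both sides were optimised at B3LYP-D3(BJ)/def2-SVP; every other level is a single point on those geometries. How high is the barrier, and how does the number depend on the level that is named with it? A convention is needed before any energy: barriers are counted from the separated molecules; unless something else is named they are given in electronic energy, in the gas phase, at B3LYP-D3(BJ)/def2-SVP. For the geometry's own level the calculation gives a barrier of 9.9 kcal/mol in electronic energy above the separated molecules at B3LYP-D3(BJ)/def2-SVP in the gas phase, accompanied by a -38.6 kcal/mol reaction energy in electronic energy between the separate, relaxed molecules of the two sides at B3LYP-D3(BJ)/def2-SVP in the gas phase. What does the second basis set give with the same exchange-correlation recipe? On the same geometries the result is a barrier of 14.4 kcal/mol in electronic energy above the separated molecules at B3LYP-D3(BJ)/def2-TZVP//B3LYP-D3(BJ)/def2-SVP in the gas phase; in electronic energy in the gas phase, the change from B3LYP-D3(BJ)/def2-SVP to B3LYP-D3(BJ)/def2-TZVP//B3LYP-D3(BJ)/def2-SVP raises the barrier, counted from the separated molecules, by 4.5 kcal/mol. Next come the two levels of the other hybrid family. One of them delivers a barrier of 8.5 kcal/mol in electronic energy above the separated molecules at PBE0-D3(BJ)/def2-SVP//B3LYP-D3(BJ)/def2-SVP in the gas phase, and in electronic energy in the gas phase, the change from B3LYP-D3(BJ)/def2-SVP to PBE0-D3(BJ)/def2-SVP//B3LYP-D3(BJ)/def2-SVP lowers the barrier, counted from the separated molecules, by 1.4 kcal/mol. Its partner returns a barrier of 11.8 kcal/mol in electronic energy above the separated molecules at PBE0-D3(BJ)/def2-TZVP//B3LYP-D3(BJ)/def2-SVP in the gas phase, and in electronic energy in the gas phase, the change from B3LYP-D3(BJ)/def2-SVP to PBE0-D3(BJ)/def2-TZVP//B3LYP-D3(BJ)/def2-SVP raises the barrier, counted from the separated molecules, by 1.9 kcal/mol. The remaining level has a barrier of 17.4 kcal/mol in electronic energy above the separated molecules at ωB97X-D/6-311+G(d,p)//B3LYP-D3(BJ)/def2-SVP in the gas phase; in electronic energy in the gas phase, the change from B3LYP-D3(BJ)/def2-SVP to ωB97X-D/6-311+G(d,p)//B3LYP-D3(BJ)/def2-SVP raises the barrier, counted from the separated molecules, by 7.5 kcal/mol.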